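`CC(C)C[C:7]#[CH:5].C[S:2][OH:3]`

Which of C5-H3, C7-S2 and O3-H3 are made and which are broken in `CC(C)C[C:7]#[CH:5].C[S:2][OH:3]>>CC(C)C[C:7](=[CH2:5])[S@@:2](C)=[O:3]`? The step drawn here, read from left to right, is a syn addition of a sulfenic acid to an alkyne over five centres, giving the vinyl sulfoxide. The left side holds two molecules. One is the terminal alkyne `[CH:5]#[C:7]CC(C)C`, with C7 triple-bonded to C5, an isobutyl group on C7 and one hydrogen on C5. The other is the sulfenic acid `C[S:2][OH:3]`, in which S2 bears a methyl group and a single bond to O3, and O3 bears H3. The right side holds one molecule, the vinyl sulfoxide `[CH2:5]=[C:7](CC(C)C)[S@@:2](C)=[O:3]`. C5-H3 and C7-S2 are the new bonds, and O3-H3 is lost: H3 passes from O3 to C5. C5 is now a methylene end, double-bonded to C7. S2 is a stereocentre bearing the methyl group, C7 and O3, and S2 is drawn with a double bond to O3. The comparison is of electronic energies in the gas phase; the two levels differ in how the energy is computed, not in the structures: the geometries are those of B3LYP-D3(BJ)/def2-SVP; by reaction energy is meant the difference between the separate, relaxed molecules of the two sides. This step's reaction energy is -18.4 kcal/mol at B3LYP/def2-SVP and -26.3 kcal/mol at B3LYP-D3(BJ)/def2-SVP, a shift of -7.9 kcal/mol. Among the 339 steps counted for this class, shifts run from -9.5 kcal/mol to -5.3 kcal/mol in eight cases of ten, with a median of -6.9 kcal/mol; among those counted, this step lies inside that span. As to a further step of the class, the class's rule gives that step's reaction energy at B3LYP-D3(BJ)/def2-SVP as the one at B3LYP/def2-SVP less 6.9 kcal/mol, give or take 2.6 kcal/mol, as far as that span reaches from the median; what the margin covers is the shift's spread among the counted steps, not the error of either level. This step by the rule: -18.4 kcal/mol less 6.9 kcal/mol comes to -25.3 kcal/mol, against -26.3 kcal/mol at B3LYP-D3(BJ)/def2-SVP, 1.0 kcal/mol away, inside the margin; taken over unchanged, the value at B3LYP/def2-SVP would lie 7.9 kcal/mol from the one at B3LYP-D3(BJ)/def2-SVP.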